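We start with the groups around the reacting atoms in `CO/[CH:9]=[CH:3]/[C:7]([Si](C)(C)C)=[CH:4]\[CH3:2]>>CO[CH2:9]/[CH:3]=[C:7](/[Si](C)(C)C)[CH:4]=[CH2:2]`. On the left, C9 carries the methoxy group and is double-bonded to C3. C3 leads to C7, which carries the trimethylsilyl group, and C7 is double-bonded to C4. C4 carries the methyl carbon C2, and H2 is one of the hydrogens on C2. So we have a chain of five carbons: C2, C4, C7, C3, C9. On the right, the former H2 sits on C9, which now has two hydrogens beside its methoxy group, and C2 has become a terminal methylene on C4.

Reading the two sides against each other, H2-C9 forms and H2-C2 breaks. C2-C4 rises to a double bond and C7-C3 rises to a double bond, while C4-C7 drops to a single bond and C3-C9 drops to a single bond. The step drawn here, read from left to right, is a [1,5]-sigmatropic hydrogen shift.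

From the structures one would expect H2 to be shared between C2 and C9 in a single transition state, with no intermediate. The forecaster reasoned that the two bonds to H2 would change in synchrony. The forecaster thought the barrier would be paid mainly for stretching H2-C2 with H2-C9 only partly formed. The forecaster thought the methoxy group on C9 should help a little, on the mistaken premise that it makes C9 more nucleophilic toward H2; in an enol ether the nucleophilic carbon is the far one, here C3. The forecaster inferred a figure for the barrier from these costs. The forecaster reasoned that the oxygen would lose its conjugation with the diene and that the right side should lie somewhat above the left. That should push the transition state toward the middle of the path.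

Now we go to the calculation. For the energies, unless something else is named, barriers are counted from the minimum at the reactant end of the path and given in electronic energy, in the gas phase, at B3LYP-D3(BJ)/def2-SVP. For the bonds, the charges are IAO charges and the bond orders are of Wiberg's kind, in the IAO basis.

Our eyes go to H2-C9 and H2-C2: 4% of the way along the stretch of the path in which the bonds change, the electronic energy at B3LYP-D3(BJ)/def2-SVP in the gas phase lies 18.0 kcal/mol above the minimum at the reactant end of the path; H2-C9 measures 1.99 Å (bond order 0.05), H2-C2 measures 1.11 Å (0.89).

Where does the transition state lie? The transition state is reached at 50% of the stretch of the path in which the bonds change. On the placing of that point, the blind forecast that the transition state would be central holds: early or late is judged here by the bond orders: on average the two forming and breaking bonds have come 52% of their way at the transition state (early under 40%, late over 60%), which makes it central; the place on the way, in per cent of the stretch, is a second measure.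

What of the sequence at H2? H2-C2 reaches half of its change at 48% of the stretch of the path in which the bonds change. H2-C9 reaches half of its change at 50% of that stretch. At the transition state, H2-C2 and H2-C9 are about equally far along. The blind forecast that the two bonds would change together along the path is left without a verdict here.

How high is that saddle? The calculation gives a barrier that comes to 41.4 kcal/mol above the minimum at the reactant end of the path, in electronic energy at ωB97M-V/def2-TZVP//B3LYP-D3(BJ)/def2-SVP in the gas phase. Beside it stands a barrier that comes to 37.7 kcal/mol above the minimum at the reactant end of the path, in electronic energy at B3LYP-D3(BJ)/def2-SVP in the gas phase. The blind forecast of 32.0 kcal/mol for the barrier in electronic energy above the minimum at the reactant end of the path at B3LYP-D3(BJ)/def2-SVP in the gas phase turned out 5.7 kcal/mol too low.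

For the shape of the path, the blind forecast that the path would run in one stage holds: the path has a single stage.

We return to H2-C9 and H2-C2: 77% of the way along the stretch of the path in which the bonds change, the electronic energy at B3LYP-D3(BJ)/def2-SVP in the gas phase lies 27.4 kcal/mol above the minimum at the reactant end of the path; H2-C9 measures 1.13 Å (bond order 0.82), H2-C2 measures 1.84 Å (0.10).

At 77% of that stretch the path is not yet at its end: the energy there lies 19.0 kcal/mol above the minimum at the product end of the path. The calculation gives a reaction energy of 8.4 kcal/mol between the minima at the two ends of the path, in electronic energy at B3LYP-D3(BJ)/def2-SVP in the gas phase.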